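Student: Which bonds change in this step, and how far does its barrier depend on the calculation?

Tutor: Look at what the drawing puts on the reacting atoms: `CC(=O)/[CH:3]=[N+:2](\C)[CH2-:6].CO/[CH:1]=[CH:7]/C>>CO[C@@H:1]1[C@H:3](C(C)=O)[N:2](C)[CH2:6][C@H:7]1C`. As drawn, from left to right, this step is a 1,3-dipolar cycloaddition of an azomethine ylide to an alkene. In the ylide, C3 carries a hydrogen and an acetyl group and has a double bond to N2. N2 bears a methyl group and the formal positive charge. C6, the methylene end, has a single bond to N2 and bears the formal negative charge. In the alkene, C1 carries a methoxy group and a hydrogen, C7 carries a methyl group and a hydrogen, and a double bond joins the two. Two bonds form: C3-C1 joins the carbon with the acetyl group to the carbon with the methoxy group, and C6-C7 joins the methylene end to the carbon with the methyl group. C1-C7 and N2-C3 each drop to a single bond. The product holds a new five-membered ring of C1, C3, N2, C6 and C7, with no formal charge on N2 or C6, and C1, C3 and C7 are drawn as stereocentres.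

Electronic energies in the gas phase, barriers from the separated molecules; both levels on geometries from B3LYP-D3(BJ)/def2-SVP. +4.8 kcal/mol: by so much this step's barrier moves from B3LYP-D3(BJ)/def2-SVP, 2.5 kcal/mol, to ωB97M-V/def2-TZVP, 7.3 kcal/mol. The moves of 170 steps computed alike in its class have the median +3.7 kcal/mol; eight of ten of those steps lie between +2.4 kcal/mol and +5.0 kcal/mol: this step lies inside that span. The ωB97M-V/def2-TZVP barrier of a next step computed alike is estimated from its B3LYP-D3(BJ)/def2-SVP barrier by adding the class's median, and 1.3 kcal/mol is the allowance: for eight of ten or more of the counted steps the allowance was enough. The bare distance between this step's two barriers is 4.8 kcal/mol; adding the median gives 6.2 kcal/mol and leaves 1.1 kcal/mol: within the allowance. The 170 steps counted include this step.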